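`COC(=O)c1ccc([S@:5]([CH2:1][CH:6]=[CH2:7])=[O:9])cc1>>COC(=O)c1ccc([S:5][O:9][CH2:7][CH:6]=[CH2:1])cc1`

`Fc1cc(F)cc([S@:5]([CH2:1][CH:6]=[CH2:7])=[O:9])c1>>Fc1cc(F)cc([S:5][O:9][CH2:7][CH:6]=[CH2:1])c1`

Each of the two reactions drawn here, read from left to right, is a [2,3]-sigmatropic rearrangement of an allylic sulfoxide or selenoxide (the Mislow-Evans type).

One change between the two structures: the aryl group on S5. The 4-(methoxycarbonyl)phenyl member has a methoxycarbonyl group on the ring, para to the carbon bonded to S5; the 3,5-difluorophenyl member has two fluorines on the ring, both meta to that carbon. Everything else in the two drawings is identical.

What each reactant is: an allyl aryl sulfoxide. S5 holds O9, the aryl ring and the allyl chain, attached through C1. The chain runs C1, C6, C7, with the double bond between C6 and C7 and C7 as the free methylene end. S5 is drawn as a stereocentre.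

Bond changes, the same for both: C7-O9 forms and C1-S5 breaks. C6-C1 rises to a double bond and C7-C6 drops to a single bond, so the allyl chain swaps the end by which it is attached; S5-O9 also drops to a single bond.

Where the change sits: the aryl ring is bonded directly to S5, an atom that loses a bond. The methoxycarbonyl group and the fluorines stand on ring carbons outside the reacting atoms, and no bond of the ring forms or breaks.

Products: allyl sulfenates. S5 has two neighbours, the aryl ring and O9; O9 is bonded to C7; C6-C1 is the terminal double bond.

The two barriers have the same kind of zero: the reactant at its lowest located minimum; electronic energy and the level B3LYP-D3(BJ)/def2-SVP apply to every barrier here; each structure is the one optimised in the gas phase, with the solvent model added by a single-point calculation; gaps of 1.0 kcal/mol or less are left uncalled.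

For the 4-(methoxycarbonyl)phenyl member the barrier in the gas phase is 10.9 kcal/mol, for the 3,5-difluorophenyl member it is 12.0 kcal/mol; the 4-(methoxycarbonyl)phenyl member's is the lower by 1.1 kcal/mol.

In a conductor-like polarizable continuum model of acetonitrile one finds a barrier of 13.5 kcal/mol for the 4-(methoxycarbonyl)phenyl member and of 14.5 kcal/mol for the 3,5-difluorophenyl member: the two lie 1.0 kcal/mol apart, too close to call.

The 4-(methoxycarbonyl)phenyl member's barrier moves by +2.6 kcal/mol from the gas phase to the conductor-like model of acetonitrile, the 3,5-difluorophenyl member's by +2.5 kcal/mol; the gap, the 3,5-difluorophenyl member's barrier less the 4-(methoxycarbonyl)phenyl member's, goes from +1.1 kcal/mol to +1.0 kcal/mol: a move of 0.1 kcal/mol.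

Taking the counted pairs of the class together, 156 pairs of 125 reactions, a barrier's move has a median size of 2.8 kcal/mol, a gap's move one of 0.5 kcal/mol, and eight of ten gaps move by no more than 1.2 kcal/mol; the order that is called in the gas phase, in 86 pairs, stands in the conductor-like model of acetonitrile in 73, is turned round in none and is too close to call in 13; the count takes in this pair too.

Should a further pair of this class come up, the gap in the gas phase stands for the gap in the conductor-like model of acetonitrile, give or take 1.2 kcal/mol in eight cases of ten; a barrier by itself moves by 2.8 kcal/mol in the median, at least twice as far as a gap (0.5 kcal/mol); what is counted is what the change of medium does to a pair's gap, not the error of the continuum model.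

This pair's own move of the gap, 0.1 kcal/mol, lies within the 1.2 kcal/mol that covers eight cases of ten; the pair's order, called in the gas phase, comes too close to call in the conductor-like model of acetonitrile.

How often such an estimate holds was counted on some computed cases of the class; for further cases it may hold less often.

On the same geometries the more reliable ωB97M-V/def2-TZVP gives gas-phase barriers of 23.9 kcal/mol for the 4-(methoxycarbonyl)phenyl member and 24.3 kcal/mol for the 3,5-difluorophenyl member.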